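`CC(C)C/[CH:9]=[CH:2]\[CH2:1][SiH3:7]`

In the reactant the silyl group sits on the methylene carbon C1, and C1 is bonded to C2, one end of the carbon-carbon double bond C2-C9. The other end, C9, carries an isobutyl group and one hydrogen. The step as drawn is `CC(C)C/[CH:9]=[CH:2]\[CH2:1][SiH3:7]>>CC(C)C[C@H:9]([CH:2]=[CH2:1])[SiH3:7]`. As drawn, from left to right, this step is a 1,3-silyl shift of an allylsilane. Read from the two structures, Si7-C1 breaks and Si7-C9 forms, while C1-C2 rises to a double bond and C2-C9 drops to a single bond. In the product C9 is a stereocentre bearing the silyl group, the isobutyl group, a hydrogen and the new vinyl group, and C1 has become a terminal methylene.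

How high is the saddle point between these two structures, and what does the word barrier refer to? From which starting point is the climb counted, and how far does the number move from one level of theory to another?

Throughout, the level is ωB97M-V/def2-TZVP//B3LYP-D3(BJ)/def2-SVP in the gas phase and the energies are given in electronic energy, unless something else is named; a barrier is counted from the reactant at its lowest located minimum. The saddle point then stands at a barrier of 49.6 kcal/mol in electronic energy above the reactant at its lowest located minimum at ωB97M-V/def2-TZVP//B3LYP-D3(BJ)/def2-SVP in the gas phase.

A single molecule rearranges here, and the starting point is a minimum of that molecule. Traced back from the saddle point, the path ends on the reactant side in a minimum of its own. Counting from there yields a barrier of 49.8 kcal/mol in electronic energy above the minimum at the reactant end of the path at ωB97M-V/def2-TZVP//B3LYP-D3(BJ)/def2-SVP in the gas phase.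

The geometries can stay fixed while the method for the energy changes. On the geometries optimised at B3LYP-D3(BJ)/def2-SVP, the saddle point's and those of the minima on both sides, the barrier in electronic energy above the reactant at its lowest located minimum in the gas phase comes to 51.9 kcal/mol at B3LYP-D3(BJ)/def2-SVP, 49.5 kcal/mol at M06-2X/6-311+G(d,p), 52.5 kcal/mol at ωB97X-D/def2-SVP, 50.5 kcal/mol at ωB97X-D/def2-TZVP and 49.6 kcal/mol at ωB97M-V/def2-TZVP.

How far does each level move the barrier from the level that supplied the geometries? For the first comparison, set against B3LYP-D3(BJ)/def2-SVP, M06-2X/6-311+G(d,p)//B3LYP-D3(BJ)/def2-SVP lowers the barrier, counted from the reactant at its lowest located minimum, by 2.4 kcal/mol, both in electronic energy in the gas phase. The second concerns the small basis set: set against B3LYP-D3(BJ)/def2-SVP, ωB97X-D/def2-SVP//B3LYP-D3(BJ)/def2-SVP moves the barrier, counted from the reactant at its lowest located minimum, by 0.6 kcal/mol, which counts as about the same, both in electronic energy in the gas phase. The third concerns the same functional with the triple-zeta basis set: set against B3LYP-D3(BJ)/def2-SVP, ωB97X-D/def2-TZVP//B3LYP-D3(BJ)/def2-SVP lowers the barrier, counted from the reactant at its lowest located minimum, by 1.4 kcal/mol, both in electronic energy in the gas phase.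

Where does the step lead, once the silyl group has arrived on C9?

The step has a reaction energy in electronic energy between the minima at the two ends of the path at ωB97M-V/def2-TZVP//B3LYP-D3(BJ)/def2-SVP in the gas phase that comes to 4.8 kcal/mol. The step shows a reaction energy in electronic energy between the minima at the two ends of the path at B3LYP-D3(BJ)/def2-SVP in the gas phase that comes to 5.3 kcal/mol.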